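`C=C(/[CH:4]=[CH:5]\O)[NH:6]O`

Start with what the drawing puts on the reacting atoms, a hydroxyl group on C5 and a hydroxyl group on N6: `C=C(/[CH:4]=[CH:5]\O)[NH:6]O>>C=C1[CH-:4][C@H:5](O)[N@H+:6]1O`. The bonds that change in this step: a carbon-nitrogen bond forms and a carbon-carbon double bond becomes a single bond; the members of its class, steps that start from one molecule, drawn from a public data set and recomputed here, share this pattern. Membership goes by the changing bonds and by which of them share an atom, not by what else the molecule bears; the largest member has 10 non-hydrogen atoms. What does the reactant look like? An unlabelled carbon stands at its heart and carries three things: a methylene end through a double bond, the nitrogen N6, and C4. C4 bears one hydrogen and is joined by a double bond to C5. C5 bears one hydrogen and its hydroxyl group. N6 bears one hydrogen and its own hydroxyl group, and as drawn it is a neutral nitrogen with three single bonds. Which atoms meet in this step? You can trace N6 and C5 along the chain: N6 to the unlabelled carbon, on to C4, on to C5, three bonds in all. The bond N6-C5 forms, and C5-C4 drops to a single bond. What do you get? The product is drawn with a four-membered ring of three carbons and one nitrogen. In that ring C5 is a stereocentre holding its hydrogen, its hydroxyl group, C4 and N6. N6 is a stereocentre too, holding its hydrogen, its hydroxyl group, C5 and the unlabelled carbon, and it bears a formal positive charge; C4, with its one hydrogen, carries a formal negative charge. In this class one molecule passes through the saddle point; level, geometries and harmonic frequencies: B3LYP-D3(BJ)/def2-SVP; an ideal gas, 298.15 K, 1 atm; barriers count from the minimum at the reactant end of the path. Three terms lead from the electronic barrier to the free energy of activation: zero-point energy, thermal enthalpy, and minus the temperature times the entropy, each as a change. This step's barrier is 64.9 kcal/mol in electronic energy and 62.3 kcal/mol in free energy: a correction of -2.6 kcal/mol. -1.3 kcal/mol is the median correction over 77 of the class's steps, and -2.6 kcal/mol to 0.0 kcal/mol holds four in five of them; the step told here lies at the lower end of that range. The rule to carry over: electronic barrier less 1.3 kcal/mol gives the barrier in free energy, within 1.3 kcal/mol for at least four in five counted steps. What the median correction gives here, 63.6 kcal/mol, misses the computed 62.3 kcal/mol by 1.3 kcal/mol: inside the margin.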